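`Fc1cccc([C@@H:9]2[CH:5]=[CH:7][O:4]2)c1`

Start at C9, the one ring carbon that carries a substituent other than hydrogen: it holds a fluorophenyl group and one hydrogen, and the fluorine stands meta to the benzene carbon attached to C9. C5 and C7 each carry one hydrogen and nothing else outside the ring, and O4 carries no group at all. In the ring, C9 has O4 on one side and C5 on the other, and C7 sits between C5 and O4. The molecule is `Fc1cccc([C@@H:9]2[CH:5]=[CH:7][O:4]2)c1`. Its oxygen-containing ring has four atoms as drawn: three carbons and one oxygen. Its one stereocentre is C9, drawn with a fixed handedness.

No atom is added or lost here: reactant and product are isomers. Nothing changes in the benzene ring or at the fluorine. The bond O4-C9 breaks, and the ring is open. O4-C7 rises to a double bond. O4 and C7 are now the oxygen and the carbon of an aldehyde group. C7-C5 drops to a single bond. C5-C9 rises to a double bond.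

The product is `Fc1cccc(/[CH:9]=[CH:5]\[CH:7]=[O:4])c1`, an unsaturated aldehyde with an open chain that runs from the benzene ring through C9, C5 and C7 to O4. The fluorophenyl group stays on C9, at one end of the new carbon-carbon double bond, and the aldehyde group stands on C5 at the other end. Each hydrogen stays on its carbon: C9, C5 and C7 carry one apiece on both sides of the arrow. In the product C9 is no stereocentre; the double bond is drawn with the benzene ring and C7 on the same side.

For this reaction's class there is a card, counted over 30 reactions that we computed ourselves; as drawn, each is a four-electron ring opening of a 2H-oxete, and each has a path that joins its two ends; all of them are computed here along the path that forms the new stereogenic double bond in the (Z) form, and have an aryl or hetaryl group as their varied group. At ωB97M-V/def2-TZVP//B3LYP-D3(BJ)/def2-SVP in the gas phase, all energies are electronic; a barrier counts from the minimum at the reactant end of the path. On the card the middle eight tenths of the barriers run from 26.4 kcal/mol to 31.3 kcal/mol, around a median of 29.4 kcal/mol. Tried on its own members, each left out in turn, the median of the others misses the calculated barrier by 1.8 kcal/mol on the mean; 53% of these estimates lie within two kcal/mol. Left out in its turn, this reaction is given 29.3 kcal/mol. Its calculated barrier is 29.5 kcal/mol. Among the card's barriers this one lies inside the span that holds eight of ten. The estimate came out 0.2 kcal/mol too low, a miss smaller than the card's mean error of 1.8 kcal/mol. At the saddle point, for O4-C9 eight of ten of the card's reactions have 2.04 Å to 2.08 Å, the card estimates 2.06 Å, and the calculation gives 2.07 Å. Judged by how far the bond changes have come, the transition state is central.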